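In `CO[C:7]([CH:2]=[CH2:5])=[CH2:1].c1ccc([CH:3]=[S:4])cc1>>CO[C:7]1=[CH:2][CH2:5][S:4][C@H:3](c2ccccc2)[CH2:1]1`, a methoxy group sits on C7, the inner diene carbon bonded to the methylene end C1, and a phenyl ring sits on C3, the carbon double-bonded to S4. The step drawn here, read from left to right, is a hetero-Diels-Alder reaction of a diene with a thiocarbonyl compound.

What stands on each side? On the left are two molecules: the diene `[CH2:5]=[CH:2][C:7](=[CH2:1])OC`, a chain of four carbons in the sequence C1, C7, C2, C5 with a double bond at each end, and the thiocarbonyl compound `[S:4]=[CH:3]c1ccccc1`, whose C3 also carries one hydrogen. On the right is one molecule, `COC1=CCS[C@H](c2ccccc2)C1`, a six-membered ring of five carbons and one sulfur.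

Which bonds are new? C1-C3 forms, and C5-S4 forms. Each is a single bond joining an end of the diene to an atom of the thiocarbonyl group.

Which double bonds are gone? C1-C7 drops to a single bond, C2-C5 drops to a single bond, and C3-S4 drops to a single bond. C7-C2, drawn single in the diene, rises to a double bond.

What do the reacting atoms look like in the product? C3 is a stereocentre, drawn with one configuration. C1 and C5 are ring methylene carbons.

A reaction energy is the difference between the separate, relaxed molecules of the two sides; electronic energies in the gas phase are used throughout; the geometries come from B3LYP-D3(BJ)/def2-SVP and stay the same at both levels.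

At B3LYP/def2-SVP this step's reaction energy is -27.5 kcal/mol; at B3LYP-D3(BJ)/def2-SVP it is -35.8 kcal/mol; the shift is -8.3 kcal/mol.

Within the class, over 160 counted steps, the median shift is -11.5 kcal/mol and eight of ten fall between -14.2 kcal/mol and -7.9 kcal/mol; this step, one of those counted, lies inside that span.

For a further step of this class, take 11.5 kcal/mol off its reaction energy at B3LYP/def2-SVP to estimate the one at B3LYP-D3(BJ)/def2-SVP, usually to within 3.6 kcal/mol (how far that span reaches from its median); the margin is on the shift between the two levels alone, not on how accurate either level is.

On this step: -27.5 kcal/mol less 11.5 kcal/mol gives -39.0 kcal/mol; at B3LYP-D3(BJ)/def2-SVP the calculation gives -35.8 kcal/mol; the two values lie 3.2 kcal/mol apart, inside the margin; without the median shift the two values lie 8.3 kcal/mol apart.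

How often such an estimate holds was counted on some computed cases of the class; for further cases it may hold less often.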